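`COc1ccccc1-[n:1]1[n:3][c:5](C)[o:2][c:8]1=O>>COc1ccccc1[N-:1][N+:3]#[C:5]C.O=[C:8]=[O:2]`

`C[Si](C)(C)C[n:1]1[n:3][c:5](C)[o:2][c:8]1=O>>C[Si](C)(C)C[N-:1][N+:3]#[C:5]C.O=[C:8]=[O:2]`

The two reactions drawn here belong to one class: read from left to right, each is a loss of carbon dioxide from a 1,3,4-oxadiazol-2(3H)-one to a nitrile imine.

The single change between the two structures is the group on N1: the 2-methoxyphenyl member has a benzene ring there, and the (trimethylsilyl)methyl member has a methylene carbon carrying a silicon atom with three methyl groups. In the 2-methoxyphenyl member, N1 is bonded directly to a ring carbon, and the methoxy group stands on the neighbouring ring carbon. In the (trimethylsilyl)methyl member, the methylene carbon stands between N1 and the silicon. The rest of the drawing is the same for both. Each starting material is a five-membered ring of N1, N3, C5, O2 and C8, with a methyl group on C5 and a carbonyl oxygen on C8. Both reactions open that ring in the same way: C5-O2 breaks and N1-C8 breaks. The changed group sits on a reacting atom, at one end of the breaking N1-C8 bond. C8-O2 rises to a double bond, and C8 with its two oxygens makes up the carbon dioxide. The other product is an open chain running from the methyl group through C5 and N3 to N1. In it, C5-N3 is drawn as a triple bond, N3 carries a formal positive charge, and N1 carries a formal negative charge along with the changed group.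

Each structure is the one optimised at B3LYP-D3(BJ)/def2-SVP, whatever the level of its energy; every barrier below is an electronic energy in the gas phase; both members' barriers are counted from the reactant at its lowest located minimum; gaps of 1.0 kcal/mol or less are left uncalled.

The barriers at B3LYP-D3(BJ)/def2-SVP are 52.2 kcal/mol for the 2-methoxyphenyl member and 55.0 kcal/mol for the (trimethylsilyl)methyl member: the 2-methoxyphenyl member has the lower one, by 2.8 kcal/mol.

At ωB97M-V/def2-TZVP, the 2-methoxyphenyl member has a barrier of 58.0 kcal/mol and the (trimethylsilyl)methyl member one of 60.7 kcal/mol; between the two lies a gap of 2.7 kcal/mol, the 2-methoxyphenyl member being the lower.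

The 2-methoxyphenyl member's barrier moves by +5.8 kcal/mol from B3LYP-D3(BJ)/def2-SVP to ωB97M-V/def2-TZVP, the (trimethylsilyl)methyl member's by +5.7 kcal/mol; with its sign, as the (trimethylsilyl)methyl member's barrier less the 2-methoxyphenyl member's, the gap reads +2.8 kcal/mol and then +2.7 kcal/mol: a move of 0.1 kcal/mol.

For the 86 pairs counted in this class, which 41 reactions make up, a single barrier moves by a median of 5.6 kcal/mol, the gap of a pair by a median of 0.1 kcal/mol, signs left aside; eight of ten gaps keep within 0.8 kcal/mol; among the 29 pairs with a called gap at B3LYP-D3(BJ)/def2-SVP the order is the same at ωB97M-V/def2-TZVP for 28, the other way round for none and too close to call for 1; this pair is among those counted.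

If a further pair of this class is in question, the gap at ωB97M-V/def2-TZVP is estimated as the gap at B3LYP-D3(BJ)/def2-SVP, plus or minus 0.8 kcal/mol in eight cases of ten; against a gap's 0.1 kcal/mol, a barrier's own median move is 5.6 kcal/mol: twice as much or more; none of these numbers says how accurate either level is.

Here the gap moves by 0.1 kcal/mol and so lies within the 0.8 kcal/mol that eight of ten keep; the 2-methoxyphenyl member has the lower barrier at B3LYP-D3(BJ)/def2-SVP and at ωB97M-V/def2-TZVP alike: the order holds.

How often such an estimate holds was counted on some computed cases of the class; for further cases it may hold less often.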